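What does this sulfonium ylide turn into, and which bonds change on the way?

Begin with the groups on the reacting atoms in `COC[S@@+:4]([CH2-:8])[C:9](C)(C)[CH3:1]>>COC[S:4][CH3:8].C[C:9](C)=[CH2:1]`.

As drawn, from left to right, this step is an alpha',beta elimination of a free sulfonium ylide over five centres, the ylide carbon taking the beta hydrogen, giving an alkene and a sulfide.

In the reactant `[CH2-:8][S@+:4](COC)[C:9](C)(C)[CH3:1]`, S4 carries a positive formal charge and three carbon groups: the methoxymethyl group, the ylide carbon C8 with its negative formal charge and two hydrogens of its own, and C9. Besides S4, C9 bears two methyl groups and C1. C1 is itself a methyl carbon, and H1 is one of its three hydrogens. The product side holds two neutral molecules. One is the sulfide `COC[S:4][CH3:8]`, in which S4 holds the methoxymethyl group and C8, now a methyl carbon carrying the former H1. The other is the alkene `[CH2:1]=[C:9](C)C`, with C1 as its methylene end and the two methyl groups on C9. H1 passes from C1 to C8: H1-C8 is the new bond and H1-C1 is lost. C9-S4 breaks, and C1-C9 rises to a double bond.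

The geometries come from B3LYP-D3(BJ)/def2-SVP and stay the same at both levels; reaction energies are differences between the separate, relaxed molecules of the two sides; the energies are electronic, in the gas phase.

For this step the calculation gives a reaction energy of -35.1 kcal/mol at B3LYP-D3(BJ)/def2-SVP and of -33.8 kcal/mol at B3LYP-D3(BJ)/def2-TZVP; the shift is +1.3 kcal/mol.

Within the class, over 62 counted steps, shifts run from +0.6 kcal/mol to +2.6 kcal/mol in eight cases of ten, with a median of +1.6 kcal/mol; this step is among those counted and lies inside that span.

Given a further step of the class, its reaction energy at B3LYP-D3(BJ)/def2-SVP plus 1.6 kcal/mol stands for the one at B3LYP-D3(BJ)/def2-TZVP, usually to within 1.0 kcal/mol, as far as that span reaches from the median; it is the shift's spread that the margin measures: how near either level comes to the true value is another matter; a margin of more than half the median (1.0 kcal/mol on 1.6 kcal/mol) leaves the sign of the shift settled in eight cases of ten and its size open between +0.6 kcal/mol and +2.6 kcal/mol: what carries over is which way, not how far.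

Applied to this step, the rule turns -35.1 kcal/mol into -33.5 kcal/mol (plus 1.6 kcal/mol); the value computed at B3LYP-D3(BJ)/def2-TZVP is -33.8 kcal/mol, a gap of 0.3 kcal/mol, inside the margin; if the 1.6 kcal/mol is left out, the gap comes to 1.3 kcal/mol.

How often such an estimate holds was counted on some computed cases of the class; for further cases it may hold less often.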